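Reading this as a synthetic chemist, I begin with the drawing: `COC[C@:6]1(C)[CH:1]=[CH:7][CH2:2][S:8]1(=O)=O>>COC/[C:6](C)=[CH:1]/[CH:7]=[CH2:2].O=[S:8]=O`. On the left, five atoms make the ring: S8, C6, C1, C7 and C2. S8 carries two oxygens. C6, on one side of the sulfur, carries a methyl group and a methoxymethyl group, and it is the stereocentre of the ring. C2, on the other side, is a methylene with neither group on it. C1 and C7 hold the double bond of the ring, and C1 is the alkene carbon attached to C6.

As drawn, from left to right, this step is a cheletropic loss of sulfur dioxide from a 3-sulfolene to a diene.

The drawing tells me which bonds change. C6-S8 breaks and C2-S8 breaks, so the sulfur leaves with its two oxygens. C6-C1 rises to a double bond, C7-C2 rises to a double bond, and C1-C7 drops to a single bond. The methyl and methoxymethyl groups remain on C6.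

Several things are open. How high is the barrier? From what point is it counted? How far does the number move when the energy is evaluated by another method on the same geometries? And where does the step end up?

One saddle point can be quoted as several different numbers, all correct, and anyone planning around a barrier needs to know which one is on the page. One convention comes before any number: what follows is electronic energy at ωB97M-V/def2-TZVP on geometries from B3LYP-D3(BJ)/def2-SVP in the gas phase wherever nothing else is named, with each barrier counted from the reactant at its lowest located minimum. For this step the calculation finds a barrier in electronic energy above the reactant at its lowest located minimum at ωB97M-V/def2-TZVP//B3LYP-D3(BJ)/def2-SVP in the gas phase that comes to 37.5 kcal/mol.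

Now the starting point. The path traced from the saddle point ends in a minimum on the reactant side, and that minimum is a starting point of its own. The same saddle point then carries a barrier in electronic energy above the minimum at the reactant end of the path at ωB97M-V/def2-TZVP//B3LYP-D3(BJ)/def2-SVP in the gas phase that comes to 36.0 kcal/mol.

Next comes the method. The structures stay exactly as they are, and only the energy evaluated on them changes. The barrier in electronic energy above the reactant at its lowest located minimum in the gas phase, always with the saddle point and the minima on both sides as optimised at B3LYP-D3(BJ)/def2-SVP, comes to 23.8 kcal/mol at B3LYP-D3(BJ)/def2-SVP, 35.3 kcal/mol at M06-2X/def2-TZVP, 35.1 kcal/mol at PBE0-D3(BJ)/def2-TZVP, 32.7 kcal/mol at ωB97X-D/def2-SVP and 37.5 kcal/mol at ωB97M-V/def2-TZVP.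

Now the shifts, each set against the level that produced the geometries. Going from B3LYP-D3(BJ)/def2-SVP to M06-2X/def2-TZVP//B3LYP-D3(BJ)/def2-SVP, in electronic energy in the gas phase, raises the barrier, counted from the reactant at its lowest located minimum, by 11.5 kcal/mol. Next, going from B3LYP-D3(BJ)/def2-SVP to PBE0-D3(BJ)/def2-TZVP//B3LYP-D3(BJ)/def2-SVP, in electronic energy in the gas phase, raises the barrier, counted from the reactant at its lowest located minimum, by 11.4 kcal/mol. Then, going from B3LYP-D3(BJ)/def2-SVP to ωB97X-D/def2-SVP//B3LYP-D3(BJ)/def2-SVP, in electronic energy in the gas phase, raises the barrier, counted from the reactant at its lowest located minimum, by 8.9 kcal/mol.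

Last, where the step leads. On the right of the drawing stand the diene `C=C/C=C(\C)COC` and sulfur dioxide, `O=S=O`. For this step the calculation has a reaction energy in electronic energy between the minima at the two ends of the path at ωB97M-V/def2-TZVP//B3LYP-D3(BJ)/def2-SVP in the gas phase that comes to 10.3 kcal/mol. The second figure on hand is a reaction energy in electronic energy between the minima at the two ends of the path at B3LYP-D3(BJ)/def2-SVP in the gas phase that comes to -0.1 kcal/mol.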